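Start with what the drawing gives you. In `C[C:9]#[N+:3][CH2-:7]` the end carbon C7 is a methylene with a formal negative charge, and it sits on N3, which carries the formal positive charge. N3 is triply bonded to C9, and C9 bears a methyl group. The partner is `C[C:1](C)=[CH:4]C(F)(F)F`. Its double bond joins C1, which bears two methyl groups, to C4, which bears one hydrogen and the trifluoromethyl group.

What can these two do? C7 and C9 each need a new bond to an alkene carbon, and you have two ways to pair them. Here is one pairing: `C[C:9]#[N+:3][CH2-:7].C[C:1](C)=[CH:4]C(F)(F)F>>C[C:9]1=[N:3][CH2:7][C:1](C)(C)[C@@H:4]1C(F)(F)F`. C9-C4 forms and C7-C1 forms. Call this the methyl-bearing carbon at unsubstituted carbon path, where "unsubstituted" is only shorthand for less substituted, since C4 does bear the trifluoromethyl group. Here is the other: `C[C:9]#[N+:3][CH2-:7].C[C:1](C)=[CH:4]C(F)(F)F>>C[C:9]1=[N:3][CH2:7][C@H:4](C(F)(F)F)[C:1]1(C)C`. Now C9-C1 forms and C7-C4 forms, and this is the methyl-bearing carbon at substituted carbon path. On both paths C1-C4 drops to a single bond and N3-C9 drops to a double bond. Either product is a five-membered ring holding one nitrogen. Next to C9 the one product has C4 with its trifluoromethyl group, the other C1 with its two methyl groups.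

Which pairing would you pick from the structures alone? The forecaster reasoned that C7 would be the nucleophilic end of the dipole and C9 the electrophilic end, which is probably mistaken, since a simple nitrile ylide is usually more nucleophilic at the nitrile carbon, here C9. It reasoned that the trifluoromethyl group would draw electron density and leave C1 as the natural site for a nucleophile to attack. The two methyl groups on C1 were expected to reinforce that polarisation. The forecaster expected negative character to build at C4 and positive character at C1 on the path pairing C7 with C1. It argued that the small methylene C7 would be a better partner for C1 than the methyl-bearing C9. The forecaster expected that the methyl-bearing carbon at unsubstituted carbon path would have the lower barrier.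

The setting, unless another is named: electronic energy, ωB97M-V/def2-TZVP//B3LYP-D3(BJ)/def2-SVP, the gas phase, with a barrier measured from the separated molecules. On the barriers: the blind forecast that the methyl-bearing carbon at unsubstituted carbon path would have the lower barrier does not hold: the barrier in electronic energy above the separated molecules at ωB97M-V/def2-TZVP//B3LYP-D3(BJ)/def2-SVP in the gas phase on the methyl-bearing carbon at substituted carbon path, 4.0 kcal/mol, and that on the methyl-bearing carbon at unsubstituted carbon path, 4.9 kcal/mol, are about the same.

So what do the two saddle points look like? Before we talk about how far a bond has come, one convention: bond orders are Wiberg bond orders in the IAO basis, at B3LYP-D3(BJ)/def2-SVP. Start with the methyl-bearing carbon at unsubstituted carbon path. C7-C1 at the transition state of the methyl-bearing carbon at unsubstituted carbon path, 2.52 Å, is longer than C9-C4, 2.45 Å, and C7-C1 and C9-C4 are about equally far along at the transition state of the methyl-bearing carbon at unsubstituted carbon path. Now turn to the methyl-bearing carbon at substituted carbon path. C9-C1 at the transition state of the methyl-bearing carbon at substituted carbon path, 2.36 Å, is shorter than C7-C4, 2.61 Å.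

How far has each path travelled when it reaches its saddle point? The transition state is early in both paths, and the two paths are about the same in the mean share of their change in bond order that the two forming bonds have made and the synchronicity, all at the transition state.

Now set the two barriers side by side, as you would on the board. The barrier in electronic energy above the separated molecules at ωB97M-V/def2-TZVP//B3LYP-D3(BJ)/def2-SVP in the gas phase of the methyl-bearing carbon at unsubstituted carbon path and that of the methyl-bearing carbon at substituted carbon path lie 0.9 kcal/mol apart, which counts as about the same. The methyl-bearing carbon at substituted carbon path and the methyl-bearing carbon at unsubstituted carbon path lie too close to name a winner.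

And what waits at the end of each path? The reaction energy in electronic energy between the separate, relaxed molecules of the two sides at ωB97M-V/def2-TZVP//B3LYP-D3(BJ)/def2-SVP in the gas phase on the methyl-bearing carbon at substituted carbon path, -78.4 kcal/mol, and that on the methyl-bearing carbon at unsubstituted carbon path, -77.4 kcal/mol, are about the same.

Finally, you can read the two barriers again beside the pair you have already seen: the barrier in electronic energy above the separated molecules at B3LYP-D3(BJ)/def2-SVP in the gas phase on the methyl-bearing carbon at substituted carbon path, 0.4 kcal/mol, and that on the methyl-bearing carbon at unsubstituted carbon path, 0.8 kcal/mol, are about the same.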